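Groups, straight off the drawing: `COC(=O)[C:5](/[CH:6]=[N:8]/CC(C)C)=[N+:2]=[N-:3]>>COC(=O)[c:5]1[cH:6][n:8](CC(C)C)[n:3][n:2]1`. On the left, C5 carries three things: the methyl ester, the diazo unit made of N2 and N3, and C6. The diazo unit is drawn with two double bonds, C5 to N2 and N2 to N3, with the formal plus charge on N2 and the formal minus charge on N3. C6 is the imine carbon: it holds one hydrogen, is bonded to C5 and is double-bonded to N8. N8 carries the isobutyl group and no formal charge. N3 has N2 as its one neighbour and bears no group at all. So the ester sits on the carbon that holds the diazo unit, and the isobutyl group sits on the imine nitrogen.

On the right, all of these groups are still in place. The product is a five-membered ring of two carbons and three nitrogens, with no formal charges left. Walking round it: C5, C6, N8, N3, N2, and back to C5. The ester stays on C5, the hydrogen stays on C6 and the isobutyl group stays on N8, while N2 and N3 carry nothing beyond their ring bonds.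

The step drawn here, read from left to right, is a ring closure of an alpha-diazoimine to a 1,2,3-triazole.

Now the account of the bonds. The chain N8, C6, C5, N2, N3 is already connected in the open form, so joining its two ends closes the ring. One new bond is drawn: N8-N3 forms, and that is the closing bond. No bond is marked as broken. The rest is a shift of bond orders along the chain. N8-C6 drops to a single bond, starting out as the imine double bond. C6-C5 starts as a single bond between the imine carbon and the diazo carbon, and it rises to a double bond in the ring as drawn. C5-N2 drops from a double bond to a single bond. N2-N3 changes too: it ends as a ring bond between two nitrogens, and N3 goes from an end atom with one neighbour to a ring atom with two.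

At B3LYP-D3(BJ)/def2-SVP in the gas phase: electronic energies, counted from the minimum at the reactant end of the path; a bond's progress is the share made of its change in Wiberg bond order between the path's two ends. 7.0 kcal/mol is the barrier, -18.3 kcal/mol the reaction energy. At the saddle point N8-N3 measures 2.27 Å (bond order 0.31). The forming bond has come 22% of its way at the saddle point; the 76 steps of its class computed alike show a median of 20%, eight of ten between 16% and 23%: this step lies at the upper edge of that span, within a point of its end. Cut in two at their median reaction energy, -20.9 kcal/mol, these steps part so: the more downhill half has its saddle points at a median of 19%, the other half at 22%: in this class the bonds have come less far at the saddle points of the more downhill steps; this step is of the less downhill half. Over 159 classes computed alike the classes' saddle points lie at a median of 26% in the most downhill third of the classes, by their median reaction energies (-108.0 kcal/mol to -34.6 kcal/mol), of 39% in the middle third and of 51% in the third at the uphill end (-9.5 kcal/mol to +38.3 kcal/mol); this step's class, at -20.9 kcal/mol, stands in the middle third; for related steps textbooks know this direction, the more downhill the earlier the saddle point, as the Hammond postulate. In this step's class the bonds have come within 4 points of the class's median in eight of ten or more of the steps: so much to allow for on a next step of the class; less far the more downhill that next step is.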